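Look at what sits on the reacting atoms before you think about anything else: `O=[N+]([O-])c1cccc([N:2]=[N+:7]=[N-:1])c1.C[C:5]#[C:8]C(F)F>>C[c:5]1[n:1][n:7][n:2](-c2cccc([N+](=O)[O-])c2)[c:8]1C(F)F`. You have two partners. On the left, the azide chain N2, N7, N1 hangs from a benzene ring through N2, and that ring carries a nitro group in the meta position. The drawing puts a formal positive charge on N7, the middle nitrogen, and a formal negative charge on N1, the end nitrogen. What about the other partner? Its triple bond joins C5 and C8. C5 bears a methyl group, C8 bears a difluoromethyl group, and neither carbon carries a hydrogen.

Which bonds have to form? Compare the two sides of the drawing and you find two new bonds: N2-C8 and N1-C5. In the product as drawn, N1, N7, N2, C8 and C5 stand in a ring of five atoms. C8, with its difluoromethyl group, is bonded to N2, which carries the aryl ring. C5, with its methyl group, is bonded to N1.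

The step drawn here, read from left to right, is a 1,3-dipolar cycloaddition of an azide to an alkyne.

Two things are open now. How high is the barrier of this step? And how far does that number differ from one level to another? You are working with one set of geometries: the saddle point and the minima on both sides were optimised at B3LYP-D3(BJ)/def2-SVP, and each other level is a single point on those geometries. The level is B3LYP-D3(BJ)/def2-SVP in the gas phase, the energies are given in electronic energy and a barrier is counted from the complex of the two partners, unless something else is named.

What does a change of level do to the barrier? Take the other levels one at a time. From B3LYP-D3(BJ)/def2-SVP to B3LYP/def2-SVP//B3LYP-D3(BJ)/def2-SVP the barrier, counted from the complex of the two partners, moves by 0.1 kcal/mol: the two values count as about the same; both barriers are in electronic energy in the gas phase. Next, from B3LYP-D3(BJ)/def2-SVP to PBE0-D3(BJ)/def2-SVP//B3LYP-D3(BJ)/def2-SVP the barrier, counted from the complex of the two partners, moves by 0.4 kcal/mol: the two values count as about the same; both barriers are in electronic energy in the gas phase. And the remaining level? From B3LYP-D3(BJ)/def2-SVP to ωB97X-D/def2-SVP//B3LYP-D3(BJ)/def2-SVP the barrier, counted from the complex of the two partners, rises by 3.7 kcal/mol; both barriers are in electronic energy in the gas phase.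

Now for the barriers themselves, in the same order of levels. The geometry's own level gives the step a barrier of 20.5 kcal/mol at B3LYP-D3(BJ)/def2-SVP in the gas phase, in electronic energy, above the complex of the two partners. The first single point gives a barrier of 20.6 kcal/mol at B3LYP/def2-SVP//B3LYP-D3(BJ)/def2-SVP in the gas phase, in electronic energy, above the complex of the two partners. The second gives a barrier of 20.1 kcal/mol at PBE0-D3(BJ)/def2-SVP//B3LYP-D3(BJ)/def2-SVP in the gas phase, in electronic energy, above the complex of the two partners. The third gives a barrier of 24.2 kcal/mol at ωB97X-D/def2-SVP//B3LYP-D3(BJ)/def2-SVP in the gas phase, in electronic energy, above the complex of the two partners.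

That leaves the two ends of the path, with the open azide and the triple bond on one side and the closed ring on the other. How do they compare? You can read this in the same order. The geometry's own level gives a -61.4 kcal/mol reaction energy at B3LYP-D3(BJ)/def2-SVP in the gas phase, in electronic energy, between the minima at the two ends of the path. The first single point gives a -60.4 kcal/mol reaction energy at B3LYP/def2-SVP//B3LYP-D3(BJ)/def2-SVP in the gas phase, in electronic energy, between the minima at the two ends of the path. The second gives a -70.5 kcal/mol reaction energy at PBE0-D3(BJ)/def2-SVP//B3LYP-D3(BJ)/def2-SVP in the gas phase, in electronic energy, between the minima at the two ends of the path. The third gives a -68.6 kcal/mol reaction energy at ωB97X-D/def2-SVP//B3LYP-D3(BJ)/def2-SVP in the gas phase, in electronic energy, between the minima at the two ends of the path. Outside that comparison, ωB97M-V/def2-TZVP, which benchmarks usually find more accurate, gives this step a barrier of 24.3 kcal/mol and a reaction energy of -63.8 kcal/mol on the same geometries.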